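`CC(=O)/[CH:9]=[N+:3](/C)[O-:1].CO[C:7]#[CH:4]`

A ring of five atoms carries the change: C9, N3, O1, C4 and C7. The step as drawn is `CC(=O)/[CH:9]=[N+:3](/C)[O-:1].CO[C:7]#[CH:4]>>CO[C:7]1=[CH:4][O:1][N:3](C)[C@@H:9]1C(C)=O`. As drawn, from left to right, this step is a 1,3-dipolar cycloaddition of a nitrone to an alkyne. Read off the structures, two bonds form, C9-C7 and O1-C4. C9-N3 drops to a single bond. C7-C4, drawn triple in `[CH:4]#[C:7]OC`, stands as a double bond in `CO[C:7]1=[CH:4][O:1][N:3](C)[C@@H:9]1C(C)=O`. The new ring of that product holds the acetyl group on C9 and the methoxy group on C7, and N3 keeps its methyl group.

One saddle point joins these two sides. How high is it? Which kind of energy does a given number belong to, and from which zero does the count start? The setting, unless another is named: electronic energy, ωB97M-V/def2-TZVP//B3LYP-D3(BJ)/def2-SVP, the gas phase, with a barrier measured from the separated molecules. For the bare electronic energy the calculation finds a barrier that comes to 13.6 kcal/mol above the separated molecules, in electronic energy at ωB97M-V/def2-TZVP//B3LYP-D3(BJ)/def2-SVP in the gas phase.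

The thermal terms now enter, one at a time. With zero-point energy the step has a barrier that comes to 14.4 kcal/mol above the separated molecules, in electronic energy with zero-point energy at ωB97M-V/def2-TZVP//B3LYP-D3(BJ)/def2-SVP in the gas phase. Enthalpy brings a barrier that comes to 13.9 kcal/mol above the separated molecules, in enthalpy at ωB97M-V/def2-TZVP//B3LYP-D3(BJ)/def2-SVP in the gas phase. The free energy of activation is the difference in Gibbs energy between the transition state and the reactants in their standard state, the quantity that enters the rate constant of transition-state theory. The harmonic treatment of that quantity gives a barrier that comes to 26.8 kcal/mol above the separated molecules, in free energy (harmonic, 1 atm) at ωB97M-V/def2-TZVP//B3LYP-D3(BJ)/def2-SVP in the gas phase. The treatment of the low modes then yields a barrier that comes to 27.3 kcal/mol above the separated molecules, in free energy (low modes after Grimme, 1 atm) at ωB97M-V/def2-TZVP//B3LYP-D3(BJ)/def2-SVP in the gas phase. A change of standard state leads to a barrier that comes to 25.4 kcal/mol above the separated molecules, in free energy (low modes after Grimme, 1 M) at ωB97M-V/def2-TZVP//B3LYP-D3(BJ)/def2-SVP in the gas phase. For the harmonic treatment, the same change leads to a barrier that comes to 25.0 kcal/mol above the separated molecules, in free energy (harmonic, 1 M) at ωB97M-V/def2-TZVP//B3LYP-D3(BJ)/def2-SVP in the gas phase.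

All of these barriers start from the separated molecules. The two partners also form a complex, a minimum at the reactant end of the path, and the count can start there instead. From that complex the saddle point presents a barrier that comes to 20.1 kcal/mol above the complex of the two partners, in electronic energy at ωB97M-V/def2-TZVP//B3LYP-D3(BJ)/def2-SVP in the gas phase. In free energy, the same zero yields a barrier that comes to 21.5 kcal/mol above the complex of the two partners, in free energy (low modes after Grimme, 1 atm) at ωB97M-V/def2-TZVP//B3LYP-D3(BJ)/def2-SVP in the gas phase. How far apart do the two zeros lie? Counted from the complex of the two partners the barrier in electronic energy at B3LYP-D3(BJ)/def2-SVP in the gas phase is 8.7 kcal/mol higher than counted from the separated molecules. Keep basis-set superposition in mind: with a double-zeta basis, partners that sit close use each other's basis functions, so the complex and the saddle point both come out a few kcal/mol too low relative to the separated molecules.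

Where does the step lead? The step shows a reaction energy of -46.5 kcal/mol between the minima at the two ends of the path, in electronic energy at ωB97M-V/def2-TZVP//B3LYP-D3(BJ)/def2-SVP in the gas phase. The path has a reaction energy of -40.9 kcal/mol between the minima at the two ends of the path, in electronic energy at B3LYP-D3(BJ)/def2-SVP in the gas phase.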